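Let us start with what stands on the board. The nitrile oxide `C[C:6]#[N+:7][O-:4]` has a methyl group on C6, and C6 is joined to N7, which carries the formal plus charge; the formal minus charge is on O4 at the other end. Its partner is `CC(=O)O[C:2]1=[CH:3]CCC1`, a five-membered ring with one double bond, C2-C3. C2 carries the acetoxy group through its oxygen, and it is bonded to a ring methylene; C3 carries one hydrogen and the next ring methylene.

Now the fork. The two ends of the dipole, C6 and O4, must each find one of the two alkene carbons, and there are two ways of pairing them. One path, the acetoxy-bearing carbon at carbon path, forms C6-C2 and O4-C3: `C[C:6]#[N+:7][O-:4].CC(=O)O[C:2]1=[CH:3]CCC1>>CC(=O)O[C@@:2]12CCC[C@@H:3]1[O:4][N:7]=[C:6]2C`. The other, the acetoxy-bearing carbon at oxygen path, forms C6-C3 and O4-C2: `C[C:6]#[N+:7][O-:4].CC(=O)O[C:2]1=[CH:3]CCC1>>CC(=O)O[C@@:2]12CCC[C@@H:3]1[C:6](C)=[N:7][O:4]2`. In each, C2-C3 drops to a single bond, C6-N7 drops from a triple to a double bond, and the reacting atoms form a ring of five atoms at the transition state. The products are `CC(=O)O[C@@]12CCC[C@@H]1ON=C2C` and `CC(=O)O[C@@]12CCC[C@@H]1C(C)=NO2`, in that order, each with a new five-membered ring fused to the old one.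

From the structures alone, what should happen at this fork? The forecaster reasoned that the acetoxy group would act as a donor toward the double bond. It expected the larger coefficient of the occupied orbital of the alkene to lie on C3. It thought that the accepting orbital of the dipole would be largest on C6. Large coefficient should meet large coefficient, and that would put C6 on C3 and O4 on C2. The forecaster argued that substituted C2 should also accept the slender oxygen end more readily than the methyl-bearing carbon end. It judged that the acetoxy group would be a weaker donor than an alkoxy group, and it reasoned that the electronic bias would be moderate. The forecaster expected that the acetoxy-bearing carbon at oxygen path would have the clearly lower barrier, and it guessed a size for the gap.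

One convention goes on the board: energies are given in electronic energy at ωB97M-V/def2-TZVP//B3LYP-D3(BJ)/def2-SVP in the gas phase, unless something else is named, and a barrier is counted from the separated molecules. Now the two barriers. The blind forecast that the acetoxy-bearing carbon at oxygen path would have the lower barrier holds: the barrier in electronic energy above the separated molecules at ωB97M-V/def2-TZVP//B3LYP-D3(BJ)/def2-SVP in the gas phase on the acetoxy-bearing carbon at carbon path, 14.8 kcal/mol, is higher than that on the acetoxy-bearing carbon at oxygen path, 10.9 kcal/mol. As for the gap between them, the blind forecast of 4.0 kcal/mol for the gap by which the acetoxy-bearing carbon at oxygen path would lie below the other, both barriers taken in electronic energy above the separated molecules at ωB97M-V/def2-TZVP//B3LYP-D3(BJ)/def2-SVP in the gas phase, came out 0.1 kcal/mol too large, which counts as a hit.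

The acetoxy-bearing carbon at oxygen path is favoured over the acetoxy-bearing carbon at carbon path, of the paths computed. In the calculation, the barrier in electronic energy above the separated molecules at ωB97M-V/def2-TZVP//B3LYP-D3(BJ)/def2-SVP in the gas phase of the acetoxy-bearing carbon at carbon path lies 3.9 kcal/mol above that of the acetoxy-bearing carbon at oxygen path. A second pair of heights belongs beside the first. The barrier in electronic energy above the separated molecules at B3LYP-D3(BJ)/def2-SVP in the gas phase on the acetoxy-bearing carbon at oxygen path, 6.4 kcal/mol, is lower than that on the acetoxy-bearing carbon at carbon path, 11.1 kcal/mol. Each path runs on to its product. The reaction energy in electronic energy between the separate, relaxed molecules of the two sides at ωB97M-V/def2-TZVP//B3LYP-D3(BJ)/def2-SVP in the gas phase on the acetoxy-bearing carbon at carbon path, -52.8 kcal/mol, is higher than that on the acetoxy-bearing carbon at oxygen path, -58.2 kcal/mol.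

We turn to the saddle points, and one more convention goes on the board: by bond order is meant the Wiberg bond order in the IAO basis, by charge the IAO charge, at B3LYP-D3(BJ)/def2-SVP. What the two paths share comes first. The transition state is early in both paths, and the two paths are about the same in the mean share of their change in bond order that the two forming bonds have made and the charge on C6, all at the transition state. One contrast lies in the synchronicity. The synchronicity at the transition state of the acetoxy-bearing carbon at carbon path, 0.90, is larger than that at the transition state of the acetoxy-bearing carbon at oxygen path, 0.77. The two alkene carbons carry the next contrast: we read a charge of 0.21 e on C2 at the transition state of the acetoxy-bearing carbon at oxygen path and a charge of -0.20 e on C3. Across the fork stand a charge of 0.14 e on C2 at the transition state of the acetoxy-bearing carbon at carbon path and a charge of -0.11 e on C3. Then comes O4 itself. The charge on O4 at the transition state of the acetoxy-bearing carbon at oxygen path, -0.38 e, is more negative than that at the transition state of the acetoxy-bearing carbon at carbon path, -0.34 e.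

Does the charge on O4 at the transition state go along with the barrier here?

In this pair the lower barrier in electronic energy above the separated molecules at ωB97M-V/def2-TZVP//B3LYP-D3(BJ)/def2-SVP in the gas phase goes with the more negative charge on O4 at the transition state.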